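I have this reaction in front of me: `Clc1ccc(C[C:9]#[CH:2])cc1.C[BH:5]C>>C[B:5](C)[C:9](Cc1ccc(Cl)cc1)=[CH2:2]`. I read the left side. C9 is the inner alkyne carbon, and it carries a methylene group that links it to a benzene ring. That ring has a chlorine opposite the methylene group. C2 is the terminal alkyne carbon, and it carries one hydrogen of its own. B5 carries two methyl groups and H5. Now the right side. B5 is bonded to C9 and keeps both methyl groups. The former H5 sits on C2, so C2 is now a methylene end with two hydrogens. C9 keeps its methylene group, so boron has gone to the inner carbon. C9-C2 is drawn triple on the left and double on the right. The ring and its chlorine stay as drawn.

As drawn, from left to right, this step is a hydroboration of an alkyne by a free monomeric borane, boron and hydrogen adding to one side over four centres.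

That gives me my list. C9-B5 forms, a new bond. C2-H5 forms, a new bond. B5-H5 breaks. Four atoms sit in these bonds: C9, C2, B5 and H5. I hold on to those labels.

I need my terms settled now. Here, unless something else is named, barriers are counted from the complex of the two partners and given in electronic energy, in the gas phase, at B3LYP-D3(BJ)/def2-SVP. Also, the bond orders are of Wiberg's kind, in the IAO basis.

Now I walk the path from the left side. The path has a single stage. I watch C9-B5, C2-H5 and B5-H5. Once 2% of the stretch of the path in which the bonds change lies behind, the electronic energy at B3LYP-D3(BJ)/def2-SVP in the gas phase has come to 2.4 kcal/mol above the complex of the two partners; C9-B5 measures 2.33 Å (bond order 0.18), C2-H5 measures 2.37 Å (0.01), B5-H5 measures 1.22 Å (0.94).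

Where does the transition state lie? The transition state lies at 42% of the stretch of the path in which the bonds change. How high does it stand? The climb to it comes to a 5.2 kcal/mol barrier at B3LYP-D3(BJ)/def2-SVP in the gas phase, in electronic energy, above the complex of the two partners. Beside that I set a 5.8 kcal/mol barrier at ωB97M-V/def2-TZVP//B3LYP-D3(BJ)/def2-SVP in the gas phase, in electronic energy, above the complex of the two partners. How far have the three bonds come there? At the transition state the three forming and breaking bonds stand, on average, at 28% of their change in bond order; under 40% counts as early and over 60% as late, so it is early; the per cent of the stretch measures something else, the place on the way. Which of the two new bonds has come further? C9-B5 is further along than C2-H5 at the transition state.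

I turn to H5 and its two bonds, to B5 and to C2. Once 51% of the stretch of the path in which the bonds change lies behind, the electronic energy at B3LYP-D3(BJ)/def2-SVP in the gas phase has come to 4.3 kcal/mol above the complex of the two partners; C9-B5 measures 1.70 Å (bond order 0.65), C2-H5 measures 1.61 Å (0.26), B5-H5 measures 1.29 Å (0.62). The point at 51% of that stretch is not the path's end: its energy stands 52.3 kcal/mol above the minimum at the product end of the path. The calculation gives a reaction energy of -48.0 kcal/mol at B3LYP-D3(BJ)/def2-SVP in the gas phase, in electronic energy, between the minima at the two ends of the path.

Do the bonds change together or one after the other? Along the path C2-H5 lags behind C9-B5. Where on the stretch does each of the two new bonds reach the middle of its change? C9-B5 has made half of its change by 43% of the stretch of the path in which the bonds change. C2-H5 has made half of its change by 59% of that stretch.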